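Let us begin with the ring of atoms in which the bonds change, and for that you need the reaction as drawn: `C/[N+:7]([CH2-:9])=[CH:2]/c1ccccc1.FC(F)(F)[C:6]#[CH:8]>>C[N:7]1[CH2:9][C:6](C(F)(F)F)=[CH:8][C@@H:2]1c1ccccc1`. Which atoms make up that ring? Walk round it and you meet C2, N7, C9, C6 and C8: at the saddle point these reacting atoms form a ring of five. What are the molecules on the left? One is `[CH2-:9]/[N+:7](C)=[CH:2]\c1ccccc1`, in which N7 carries a formal positive charge, C9 carries a formal negative charge, and a double bond ties C2 to N7. The other is `[CH:8]#[C:6]C(F)(F)F`, with a triple bond between C6 and C8. On the right stands `CN1CC(C(F)(F)F)=C[C@@H]1c1ccccc1`, one molecule with no formal charges. The step drawn here, read from left to right, is a 1,3-dipolar cycloaddition of an azomethine ylide to an alkyne.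

Now take the step bond by bond. What forms? Two bonds: C2-C8 and C9-C6. Each joins a carbon of the ylide to a carbon of the alkyne, so a ring closes. And the bonds already in place? C2-N7 drops to a single bond, and C8-C6 drops to a double bond. As drawn, no bond breaks.

What do the reacting atoms bear? You can read it straight off the structures. N7 bears a methyl group. C9 is a methylene end with its two hydrogens. C2 bears a phenyl group and one hydrogen. On the alkyne, C6 bears the trifluoromethyl group and C8 bears one hydrogen.

Now look at who meets whom. The carbon with the trifluoromethyl group, C6, joins the methylene end, C9. The carbon with the hydrogen, C8, joins the carbon with the phenyl group, C2. Where does each group end up in the product? The ring runs N7, C9, C6, C8, C2 and back to N7. The methyl group stays on N7, the trifluoromethyl group stays on C6, and the phenyl group stays on C2, which is drawn with a defined configuration. The double bond of the ring lies between C6 and C8.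

So what does the path from one end to the other look like, and how far have the two new bonds come at its saddle point?

A bond's progress is the share made of its change in Wiberg bond order from end to end of the path; the energies, electronic, in the gas phase, at B3LYP-D3(BJ)/def2-SVP, count from the complex of the two partners. 1.7 kcal/mol up to the saddle point, -80.6 kcal/mol from end to end of the path. The saddle point has C2-C8 at 2.58 Å (bond order 0.16) and C9-C6 at 2.50 Å (bond order 0.17). 15%: so far, on the mean, the two forming bonds have come at the saddle point; over 123 steps of the class, computed alike, the median is 21%, and the middle eight tenths run from 15% to 23%: this step lies at the lower edge of that span, within a point of its end. Halved at the median of their reaction energies, -67.2 kcal/mol, these steps show a median of 19% at the saddle points of the more downhill half and of 22% in the other half: in this class the bonds have come less far at the saddle points of the more downhill steps; this step is of the more downhill half. Its class beside two others computed alike, in the order of their median reaction energies; each gives that median and the median of how far the bonds have come at the saddle points: this step's own class, 123 steps: -67.2 kcal/mol, 21%; 174 steps of the kind a 6 pi electrocyclic ring closure: -22.7 kcal/mol, 40%; 509 steps of the kind a Cope rearrangement: -2.0 kcal/mol, 49%. In this step's class the bonds have come within 6 points of the class's median in eight of ten or more of the steps: so much to allow for on a next step of the class; less far the more downhill that next step is.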